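A: Start with the reactant, `[H]/N=C/[CH:1]([C-:2]=[NH2+:5])[CH:9]=C`. C1 is a carbon with one hydrogen and three carbon neighbours: the imine carbon of the chain, the vinyl carbon C9, and C2.
B: And C2 is drawn with a negative formal charge and a double bond to N5, which carries two hydrogens and the positive formal charge. C2 has only two neighbours, C1 and N5.
A: Now the product, `[H]/N=C/[CH:1]=[C:2](/[CH:9]=C)[NH2:5]`. The vinyl group sits on C2. C1 keeps its hydrogen and the imine carbon.
B: So the vinyl group moves from one carbon to the one next to it. C1-C9 breaks, C2-C9 forms.
A: The other two changes are in the drawing as well. C2-C1 rises to a double bond. C2-N5 drops to a single bond, and both formal charges are gone, leaving an amino group on C2.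
B: C1, C2 and C9 make a three-membered ring at the transition state, with N5 outside that ring. What do you want to know?
A: Where do C9 and its two partners stand at the two ends of the bond-changing stretch? Do the two bonds to C9 change together or one after the other? Where does the transition state lie, and how high is it?
B: Conventions, then, because energies and bond orders are coming.
A: For the energies, barriers are counted from the minimum at the reactant end of the path; unless something else is named they are given in electronic energy, in the gas phase, at B3LYP-D3(BJ)/def2-SVP. For the bonds, by bond order is meant the Wiberg bond order in the IAO basis.
B: Begin at the reactant end. Look at C9: how is it held by C1, and what does C2 see of it?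
A: In the calculation, at 2% of the stretch of the path in which the bonds change the electronic energy at B3LYP-D3(BJ)/def2-SVP in the gas phase is 10.6 kcal/mol above the minimum at the reactant end of the path, with C2-C9 at 2.25 Å (bond order 0.07), C1-C9 at 1.53 Å (0.95).
B: Next, the sequence. Which of the two bonds to C9 changes ahead of the other?
A: Along the path C1-C9 lags behind C2-C9.
B: Can that be pinned to places on the path?
A: Yes: C2-C9 is half changed at 43% of the stretch of the path in which the bonds change, and C1-C9 is half changed at 62% of that stretch.
B: And the top of the path, where is it among these?
A: The computed profile says that the transition state comes at 53% of that stretch.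
B: How high is it?
A: The path's own top amounts to a 27.9 kcal/mol barrier in electronic energy above the minimum at the reactant end of the path at B3LYP-D3(BJ)/def2-SVP in the gas phase.
B: Is there a second level on the same geometry?
A: There is, and it yields a 32.4 kcal/mol barrier in electronic energy above the minimum at the reactant end of the path at ωB97M-V/def2-TZVP//B3LYP-D3(BJ)/def2-SVP in the gas phase.
B: Then go to the product end. Look at C9 again, now with the roles of C1 and C2 in mind, and at the energy against the starting minimum.
A: There, at 96% of the stretch of the path in which the bonds change the electronic energy at B3LYP-D3(BJ)/def2-SVP in the gas phase is 1.7 kcal/mol below the minimum at the reactant end of the path, with C2-C9 at 1.49 Å (bond order 1.02), C1-C9 at 2.17 Å (0.07).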